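Trust only the drawing to begin with: `C/[N+:8]([O-:9])=[CH:1]/C#N.COC[C:5]#[N:4]>>COC[C:5]1=[N:4][C@H:1](C#N)[N:8](C)[O:9]1`. As drawn, from left to right, this step is a 1,3-dipolar cycloaddition of a nitrone to a cyano group.

On the left, C1 carries a cyano group and one hydrogen, and a double bond ties it to N8. N8 carries a methyl group and O9; the formal charges sit there, plus on N8 and minus on O9. In the partner, C5 carries a methoxymethyl group and a triple bond to N4, and N4 carries no other group.

The labels pair the atoms: C1 meets N4, and O9 meets C5. Two bonds form, C1-N4 and O9-C5, and a ring of five atoms closes, with C1, N4, C5, O9 and N8 in it. C1-N8 drops to a single bond. N4-C5 stands as a triple bond on the left and as a double bond on the right. In the ring, C1 still holds the cyano group and its hydrogen, N8 the methyl group, and C5 the methoxymethyl group. The formal charges are gone, and C1 is a stereocentre as drawn.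

The drawing stops there: heights, distances and the place of the transition state have to come from the calculation. Unless something else is named, barriers are counted from the complex of the two partners and given in electronic energy, in the gas phase, at B3LYP-D3(BJ)/def2-SVP. Bond orders are Wiberg bond orders in the IAO basis and charges are IAO charges.

Where do C1 and N4, and O9 and C5, stand as the stretch of changing bonds opens, and at what energy? 1% into the stretch of the path in which the bonds change, the electronic energy at B3LYP-D3(BJ)/def2-SVP in the gas phase stands at 9.2 kcal/mol above the complex of the two partners; C1-N4 is 2.60 Å long (bond order 0.04), O9-C5 is 2.40 Å long (0.07).

Where, then, does the transition state lie? The transition state comes at 54% of the stretch of the path in which the bonds change.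

How high is it? The climb comes out as a 24.0 kcal/mol barrier in electronic energy above the complex of the two partners at B3LYP-D3(BJ)/def2-SVP in the gas phase. Beside it stands a 24.1 kcal/mol barrier in electronic energy above the complex of the two partners at ωB97M-V/def2-TZVP//B3LYP-D3(BJ)/def2-SVP in the gas phase.

And how far have the two forming bonds really come at that point? Early or late is judged here by the bond orders: on average the two forming bonds have come 41% of their way at the transition state (early under 40%, late over 60%), which makes it central; the place on the way, in per cent of the stretch, is a second measure. Along the path the bonds change in one stage.

What do C1-N4 and O9-C5 look like at the close of the stretch, and what energy goes with them? 99% into the stretch of the path in which the bonds change, the electronic energy at B3LYP-D3(BJ)/def2-SVP in the gas phase stands at 3.4 kcal/mol below the complex of the two partners; C1-N4 is 1.52 Å long (bond order 0.94), O9-C5 is 1.39 Å long (1.01). The path goes on beyond the point at 99% of that stretch: the energy there is still 6.7 kcal/mol above the minimum at the product end of the path. The calculation gives a -10.1 kcal/mol reaction energy in electronic energy between the minima at the two ends of the path at B3LYP-D3(BJ)/def2-SVP in the gas phase.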